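The forecaster could see the two structures, the bonds that change, the level and the medium, and it could see no number of the calculation. What does the drawing itself offer? The reaction as drawn is `C[C:2](=[O:9])/[CH:3]=[CH:1]/Cl.c1coc([CH:5]=[CH2:6])c1>>C[C:2]1=[CH:3][C@H:1](Cl)[CH2:6][C@H:5](c2ccco2)[O:9]1`.

The step drawn here, read from left to right, is a hetero-Diels-Alder reaction of a heterodiene with an alkene.

Partner A is `C[C:2](=[O:9])/[CH:3]=[CH:1]/Cl`, which bears C1, C2, C3 and O9, and partner B is `[CH2:6]=[CH:5]c1ccco1`, which bears C5 and C6. In partner A the carbonyl carbon C2 carries a methyl group and is joined to C3, and C3 is doubly bonded to C1, which carries the chlorine. In partner B the methylene end C6 is doubly bonded to C5, and C5 carries the furan ring. Two bonds form, C1-C6 and O9-C5, and a six-membered ring closes. C3-C2 rises to a double bond, while C1-C3, C2-O9 and C6-C5 each drop to a single bond. The chlorine stays on C1 and the furan ring stays on C5.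

What should happen as the partners meet? The forecaster judged that the carbonyl group and the chlorine on C1 would draw density out of partner A. It reasoned that the furan ring would push density onto the vinyl group of partner B. The forecaster reasoned that this match should lower the barrier. The forecaster expected nucleophilic C6 to reach toward electrophilic C1 at the start. O9 should meanwhile approach C5 only loosely. The carbon-carbon bond should then be well advanced at the saddle point, and the carbon-oxygen bond should still be long. The forecaster concluded that the transition state would be early because most of the ring-closing work on the oxygen side would remain to be done. It guessed one value for the barrier and one for each forming bond.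

How far apart are the atoms of the two new bonds at the saddle point? The optimised structure has a C1-C6 distance of 1.92 Å at the transition state. The forecast of 2.08 Å for C1-C6 is 0.16 Å longer than the calculated value.

The carbon-oxygen contact comes next, and the calculation finds an O9-C5 distance of 2.41 Å. The forecast of 2.65 Å for O9-C5 is 0.24 Å longer than the calculated value.

The closed ring carries a C1-C6 distance of 1.52 Å at the product end of the path and an O9-C5 distance of 1.44 Å.

How far have the bonds come at the saddle point, then? Bond orders are Wiberg bond orders in the IAO basis and charges are IAO charges, at B3LYP-D3(BJ)/def2-SVP. The two new bonds show a C1-C6 bond order of 0.55 at the transition state and an O9-C5 bond order of 0.16. Partner A there carries a C3-C2 bond order of 1.29, a C1-C3 bond order of 1.34 and a C2-O9 bond order of 1.55. Partner B carries a C6-C5 bond order of 1.37. C1-C6 stands at 55% of its change in bond order, and O9-C5 stands at 18% of its change in bond order. The two forming bonds have made 36% of their change in bond order on average, with a synchronicity of 0.49 at the transition state. The blind forecast that the transition state would be early holds: the saddle point is early.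

What does the route to that point look like? The path has a single stage. Along the path C1-C6 changes before O9-C5.

What does it cost to bring the partners into this shape? Unless the sentence names something else, read every energy as electronic energy at B3LYP-D3(BJ)/def2-TZVP on geometries from B3LYP-D3(BJ)/def2-SVP in the gas phase and every barrier as measured from the separated molecules. Each partner pays its own price for the new shape, and the two then attract each other. The electronic distortion energy of partner B at B3LYP-D3(BJ)/def2-SVP in the gas phase, 10.0 kcal/mol, is smaller than that of partner A, 19.4 kcal/mol. The 19.4 kcal/mol of electronic energy to distort partner A, the 10.0 kcal/mol of electronic energy to distort partner B and the electronic interaction energy of -15.3 kcal/mol between them add up to the barrier of 14.1 kcal/mol in electronic energy above the separated molecules at B3LYP-D3(BJ)/def2-SVP in the gas phase.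

Which pair of frontier orbitals lies closer? The gap from the HOMO of partner B to the LUMO of partner A at B3LYP-D3(BJ)/def2-SVP, 4.0 eV, is smaller than the gap from the HOMO of partner A to the LUMO of partner B at B3LYP-D3(BJ)/def2-SVP, 6.1 eV.

What is released over the whole step? The calculation places the product side at a reaction energy of -20.7 kcal/mol in electronic energy between the separate, relaxed molecules of the two sides at B3LYP-D3(BJ)/def2-TZVP//B3LYP-D3(BJ)/def2-SVP in the gas phase.

How high, in the end, is the climb? The step comes out with an 18.0 kcal/mol barrier in electronic energy above the separated molecules at B3LYP-D3(BJ)/def2-TZVP//B3LYP-D3(BJ)/def2-SVP in the gas phase. The blind forecast of 21.5 kcal/mol for the barrier in electronic energy above the separated molecules at B3LYP-D3(BJ)/def2-TZVP//B3LYP-D3(BJ)/def2-SVP in the gas phase lies 3.5 kcal/mol over the calculated value. With the geometries unchanged, a better level, ωB97M-V/def2-TZVP, gives this step a barrier of 22.6 kcal/mol and a reaction energy of -28.8 kcal/mol.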